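The ring of atoms in which the bonds change can be read straight from the drawing: `CC(=O)[CH:1]=[N+:4]=[N-:6].CO/[CH:3]=[CH:2]/C>>CO[C@@H:3]1[C@H:1](C(C)=O)[N:4]=[N:6][C@H:2]1C`. At the saddle point the reacting atoms form a ring of five: C1, N4, N6, C2 and C3. On the left stand two small molecules. The diazo ketone has an acetyl group on C1, which also carries one hydrogen, and C1 is joined by a double bond to N4, which is doubly bonded in turn to the end nitrogen N6. As drawn, N4 bears a formal positive charge and N6 a formal negative one. The other partner is an enol ether with a trans double bond: C3 carries the methoxy group through its oxygen, C2 carries a methyl group, and each of the two has one hydrogen.

Now follow the atoms across the arrow. C1 has to reach C3 and N6 has to reach C2, so the carbon with the acetyl group ends up joined to the carbon with the methoxy group, and the carbon with the methyl group ends up on nitrogen. In the same step C1-N4 drops to a single bond and C3-C2 drops to a single bond. The nitrogen-nitrogen bond is drawn double on both sides of the arrow, and the formal charges are gone in the product. Nothing leaves: every atom of both partners ends up in the product. That product is a five-membered ring of three carbons and two nitrogens, running C1, N4, N6, C2, C3 and back to C1. Each of the three ring carbons carries one substituent and one hydrogen, and each is drawn with a defined configuration.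

Energies are electronic, at B3LYP-D3(BJ)/def2-SVP; the barrier is counted from the complex of the two partners; each number in a solvent rests on single points at the gas-phase geometries and is set against the gas phase; 0.5 kcal/mol or less counts as about the same. The calculation gives this step a barrier of 24.1 kcal/mol in the gas phase. For acetonitrile, the conductor-like model raises the barrier by 0.4 kcal/mol; SMD raises it by 0.1 kcal/mol: both count as about the same as in the gas phase. For toluene, the conductor-like model raises the barrier by 0.2 kcal/mol; SMD leaves it unchanged to the tenth of a kcal/mol: both count as about the same as in the gas phase. In the conductor-like model the barrier comes out about the same in acetonitrile and in toluene: 0.2 kcal/mol apart. By charge is meant the IAO charge. The labelled atoms are, as drawn, the diazo carbon C1, its two nitrogens N4 and N6, and the two alkene carbons C2 and C3: the new bonds C1-C3 and N6-C2 form, C1-N4 drops to a single bond, and C3-C2 drops to a single bond. Signs aside, the labelled atoms bear 0.27 e less charge at the transition state than at the reactant end of the path. Take 100 steps computed alike whose labelled atoms bear over 0.10 e less charge, signs aside, at the transition state: acetonitrile in the conductor-like model lowers the barrier in 31 of them, leaves it about the same in 36 and raises it in 33; this step is among the 36 with about the same barrier; in SMD acetonitrile leaves this step's barrier about the same.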